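`C/[CH:7]=[CH:1]/C(F)(F)F.FC(F)(F)[C:4](=[O:5])[O:9][OH:10]>>C[C@H:7]1[C@H:1](C(F)(F)F)[O:10]1.FC(F)(F)[C:4]([OH:5])=[O:9]`

`C/[CH:7]=[CH:1]/C(F)(F)F.C[C:4](=[O:5])[O:9][OH:10]>>C[C@@H:7]1[C@@H:1](C(F)(F)F)[O:10]1.C[C:4]([OH:5])=[O:9]`

Taken from left to right as drawn, each of the two reactions is an epoxidation of an alkene by a peracid (the Prilezhaev reaction).

Swap one group on C4 and one reaction becomes the other: the trifluoromethyl member has a trifluoromethyl group there, the methyl member a methyl group. The left-hand side of each reaction holds two molecules. One is the alkene, with its double bond between C7 and C1, a methyl group on C7 and a trifluoromethyl group on C1. The other is the peracid, in which C4 carries O5 as its carbonyl oxygen and O9 as a singly bonded oxygen, and O9 is joined to O10, which carries H10. The right-hand side also holds two molecules: an epoxide and a carboxylic acid. In both members the right-hand side has three bonds that the left-hand side lacks: C7-O10 and C1-O10, which close the three-membered ring of C7, C1 and O10, and H10-O5 in the acid. Two bonds are gone: O10-O9 and O10-H10. C7-C1 drops to a single bond, C4-O5 drops to a single bond, and O9-C4 rises to a double bond. The changed group sits on C4 on both sides, directly on the atom whose bonds to O5 and O9 change. That puts it next to O5 and O9, and O9 stands between C4 and O10 on the left. On the right-hand side the group belongs to the acid, while O10, C7 and C1 make up the epoxide ring.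

Structures are not part of the comparison: reactants and products are those optimised at B3LYP-D3(BJ)/def2-SVP for both levels; only the level changes; the reaction energies stay electronic and in the gas phase; either member's reaction energy is a difference between the separate, relaxed molecules of the two sides: right-hand side less left-hand side; lower means further towards the negative; at 1.0 kcal/mol or less apart, two reaction energies are too close to call. The trifluoromethyl member's reaction energy at B3LYP-D3(BJ)/def2-SVP amounts to -51.2 kcal/mol, the methyl member's to -47.7 kcal/mol; the difference comes to 3.5 kcal/mol, and the lower value belongs to the trifluoromethyl member. At ωB97M-V/def2-TZVP the reaction energy of the trifluoromethyl member is -52.7 kcal/mol and that of the methyl member -49.3 kcal/mol; the two differ by 3.4 kcal/mol, with the trifluoromethyl member the lower. On paper, the methyl member's reaction forwards and the trifluoromethyl member's backwards add up to an exchange, whose energy is the methyl member's reaction energy less the trifluoromethyl member's. The shifts from B3LYP-D3(BJ)/def2-SVP to ωB97M-V/def2-TZVP are -1.5 kcal/mol (the trifluoromethyl member) and -1.6 kcal/mol (the methyl member); that takes the difference from +3.5 kcal/mol to +3.4 kcal/mol: a change of 0.1 kcal/mol. For this class the count runs over 756 pairs, which draw on 492 reactions: one reaction energy shifts by 1.8 kcal/mol and a pair's difference by 0.2 kcal/mol (median sizes); in eight pairs out of ten the difference changes by 0.5 kcal/mol at most; a lower member is named at B3LYP-D3(BJ)/def2-SVP in 418 pairs; at ωB97M-V/def2-TZVP that member stays lower in 390, gives way in none, and the call is too close in 28; this pair was itself counted for the class. For one more pair from the class, the difference at B3LYP-D3(BJ)/def2-SVP serves as the estimate at ωB97M-V/def2-TZVP, to within 0.5 kcal/mol eight times out of ten; in 390 of the 418 ranked pairs the lower member stays the same; single reaction energies are shifted at least twice as much, 1.8 kcal/mol against 0.2 kcal/mol in the median; the accuracy of either level is not what these counts test. Held against that rule, this pair's difference changes by 0.1 kcal/mol, within the rule's 0.5 kcal/mol; the ranking is the same both times: the trifluoromethyl member lies lower at B3LYP-D3(BJ)/def2-SVP and at ωB97M-V/def2-TZVP.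

How often such an estimate holds was counted on some computed cases of the class; for further cases it may hold less often.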